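Which bonds change in `CC1(C)[C@@H](C=O)[C@H:6]2[N:2]=[N:5][C@@H:9]1[CH:7]=[N:8]2>>CC1(C)[C@@H](C=O)[CH:6]=[N:8][CH:7]=[CH:9]1.[N:5]#[N:2]`, and how high is the barrier of this step?

Good question; let us take it from the drawing. Two bonds have to break, C9-N5 and N2-C6, and no new bond forms between atoms that were apart. Four bonds stay in place and change their order: N5-N2, C6-N8, N8-C7 and C9-C7. To see how these belong to one another, read the reactant as a cage. C6 and C9 are the two bridgehead carbons, each with one hydrogen, and three bridges of two atoms join them. One bridge is N2 and N5, held by a double bond. Another is N8 and C7, also held by a double bond, with N8 on C6 and C7 on C9. The third is the carbon with the aldehyde group, attached to C6, and the carbon with two methyl groups, attached to C9.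

Now count bonds atom by atom. Take away the bridge of N2 and N5: with its two bonds to the cage gone, N5-N2 rises to a triple bond, and this pair leaves as `N#N`. C6 is then one bond short, and C6-N8 rises to a double bond. N8 keeps three bonds in all, so N8-C7 drops to a single bond. That leaves C7 with a bond to spare and C9 with one missing, and C9-C7 rises to a double bond. The third bridge keeps every bond it had.

What remains is the ring `CC1(C)[CH:9]=[CH:7][N:8]=[CH:6][C@@H]1C=O`, with six ring atoms. Its double bonds C6-N8 and C9-C7 stand on either side of the single bond N8-C7. This bookkeeping compares the two ends of the step, and the path between them is for the calculation to tell. How high is the saddle point between the bridged cage and these two products?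

Each number in a solvent rests on single points at the gas-phase geometries, in electronic energy at B3LYP-D3(BJ)/def2-SVP, and is set against the gas phase; the barrier is counted from the minimum at the reactant end of the path; up to 0.5 kcal/mol counts as about the same. For this step the calculation gives a barrier of 8.9 kcal/mol in the gas phase. Acetonitrile raises the barrier by 1.9 kcal/mol in the conductor-like model and raises it by 2.4 kcal/mol in SMD. Toluene raises the barrier by 1.1 kcal/mol in the conductor-like model and raises it by 1.2 kcal/mol in SMD. Of the two solvents in the conductor-like model, acetonitrile gives the higher barrier, by 0.8 kcal/mol. By charge is meant the IAO charge. The labelled atoms are the carbons C6, C7 and C9 and the nitrogens N2, N5 and N8; at them C9-N5 and N2-C6 break, while N5-N2, C6-N8, N8-C7 and C9-C7 change their order. Signs aside, the labelled atoms bear about as much charge at the transition state as at the reactant end of the path. In every 100 steps computed alike whose labelled atoms bear about as much charge, signs aside, at the transition state, acetonitrile in the conductor-like model lowers the barrier in 51, raises it in 16 and leaves it about the same in 33: this step belongs to the 16 with the higher barrier; in SMD acetonitrile raises this step's barrier.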